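The bonds to be made in `C1CC(/[CH:9]=[S+:1]/[O-:4])C1.C[C:3]#[C:7]Br>>C[C:3]1=[C:7](Br)[O:4][S:1][C@@H:9]1C1CCC1` are C9-C3 and O4-C7, and none has to be broken. As drawn, from left to right, this step is a 1,3-dipolar cycloaddition of a sulfine (a thiocarbonyl oxide) to an alkyne. This sulfine has two forms, and this step starts from the one with the larger group on carbon across from the oxygen; its barrier and reaction energy count from that form alone. The sulfine is a chain of three atoms, C9, S1 and O4. C9 bears one hydrogen and a cyclobutyl group and is joined to S1 by a double bond. S1 carries a formal positive charge, and O4, the terminal oxygen, carries a formal negative charge. The alkyne has a methyl group on C3 and a bromine atom on C7, with a triple bond between these two carbons. C9-S1 drops to a single bond, and C3-C7 is a double bond in the product. The product is an uncharged five-membered ring with the atoms in the order C3, C7, O4, S1, C9, and oxygen and sulfur are neighbours in it. C3 holds the methyl group, C7 holds the bromine atom, and C9 holds the hydrogen and the cyclobutyl group. With four different substituents, C9 is a stereocentre in the product, drawn as one configuration. No structure was relaxed in a solvent model: each such model acts on the gas-phase geometries as they are; as its zero a barrier has the separated molecules; the level is B3LYP-D3(BJ)/def2-SVP throughout, and the kind of energy is electronic. This step's barrier is 14.3 kcal/mol in the gas phase and 15.2 kcal/mol in a conductor-like polarizable continuum model of toluene, a shift of +0.9 kcal/mol with the change of medium. With 695 steps of this class counted, the median of the shifts is +1.7 kcal/mol, and +0.9 kcal/mol to +2.3 kcal/mol is the span of eight in ten; this step belongs to those counted and lies at the lower edge of that span. Should a further step of the class come up, the class's rule gives that step's barrier in the conductor-like model of toluene as the one in the gas phase plus 1.7 kcal/mol, the margin being 0.8 kcal/mol (so far does the span reach from its median); that margin is on the change of medium alone. On the present step 14.3 kcal/mol plus 1.7 kcal/mol comes out at 16.0 kcal/mol, while the conductor-like model of toluene gives 15.2 kcal/mol, so that 0.8 kcal/mol lies between the two, inside the margin; had nothing been added, 0.9 kcal/mol would lie between the two. Oxidised sulfur needs a larger basis than def2-SVP. This step's gas-phase barrier is better taken from ωB97M-V/def2-TZVP, which on the same geometries gives 24.4 kcal/mol.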